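`COC(=O)CC[S:1]C.C#C[CH2:8][Br:5]`

One bond has to be made and one has to be broken: S1-C8 forms and C8-Br5 breaks, as drawn in `COC(=O)CC[S:1]C.C#C[CH2:8][Br:5]>>C#C[CH2:8][S@@+:1](C)CCC(=O)OC.[Br-:5]`. The step drawn here, read from left to right, is a bimolecular alkylation of a sulfide by an alkyl halide to a sulfonium salt.

Start on the left side, where neither molecule carries a formal charge. The sulfide `COC(=O)CC[S:1]C` has S1 joined to two carbons: a methyl carbon and the end of a chain of two methylene groups that leads to the ester group. The second molecule, `C#C[CH2:8][Br:5]`, has C8 as a methylene carbon joined to Br5 on one side and to the carbon-carbon triple bond on the other.

The right side holds two ions, `C#C[CH2:8][S@@+:1](C)CCC(=O)OC` and `[Br-:5]`. There S1 has three carbons around it and a formal positive charge: the methyl carbon, the chain carbon and C8. Br5 stands alone with a formal negative charge. The ester group and the triple bond are drawn the same on both sides. C8 is the atom common to both changing bonds. The two atoms to follow from here are the sulfur S1 and the bromine Br5, each tied to C8 on one side of the arrow only.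

Following these atoms along the path takes two conventions. Unless something else is named, an energy here is an electronic energy at B3LYP-D3(BJ)/ma-def2-SVP (with p functions on hydrogen) in a conductor-like polarizable continuum model of acetonitrile, and a barrier is counted from the complex of the two partners; the geometries were optimised in that medium too. The bond orders are of Wiberg's kind, in the IAO basis and the charges are IAO charges. Along the path the bonds change in one stage.

Take S1, C8 and Br5 and the two bonds between them. 3% into the stretch of the path in which the bonds change, the electronic energy at B3LYP-D3(BJ)/ma-def2-SVP (with p functions on hydrogen) in a conductor-like polarizable continuum model of acetonitrile stands at 3.4 kcal/mol above the complex of the two partners; S1-C8 is 2.99 Å long (bond order 0.05), C8-Br5 is 2.12 Å long (0.85).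

Where along the stretch does the transition state lie? The transition state lies at 48% of the stretch of the path in which the bonds change.

How much of the change in bond order is done at the transition state? The two forming and breaking bonds have made 47% of their change in bond order at the transition state, on average: by that measure (under 40% early, over 60% late) it is central; where it lies on the way, in per cent of the stretch, is another measure.

How high does the energy stand at that saddle point? The path has a barrier of 11.9 kcal/mol in electronic energy above the complex of the two partners at B3LYP-D3(BJ)/ma-def2-SVP (with p functions on hydrogen) in a conductor-like polarizable continuum model of acetonitrile. Beside it stands a barrier of 19.9 kcal/mol in electronic energy above the complex of the two partners at ωB97M-V/def2-TZVP//B3LYP-D3(BJ)/ma-def2-SVP (with p functions on hydrogen) in a conductor-like polarizable continuum model of acetonitrile.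

Now return to S1-C8 and C8-Br5, the two bonds on C8. 49% into the stretch of the path in which the bonds change, the electronic energy at B3LYP-D3(BJ)/ma-def2-SVP (with p functions on hydrogen) in a conductor-like polarizable continuum model of acetonitrile stands at 11.8 kcal/mol above the complex of the two partners; S1-C8 is 2.51 Å long (bond order 0.37), C8-Br5 is 2.59 Å long (0.39).

At 49% of that stretch the path is not yet at its end: the energy there lies 19.7 kcal/mol above the minimum at the product end of the path. The calculation gives a reaction energy of -7.9 kcal/mol in electronic energy between the minima at the two ends of the path at B3LYP-D3(BJ)/ma-def2-SVP (with p functions on hydrogen) in a conductor-like polarizable continuum model of acetonitrile.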